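Notes to self on what "the barrier" means for this cycloaddition. Start from the drawings: `N#C[c:2]1[cH:4][cH:3]o[cH:9]1.CNC(=O)[CH:6]=[CH2:8]>>CNC(=O)[C@@H:6]1[C@@H:3]2O[C@@H:9]([C:2](C#N)=[CH:4]2)[CH2:8]1`. The ring partner `N#C[c:2]1[cH:4][cH:3]o[cH:9]1` is a five-membered ring with one oxygen. Its cyano group sits on C2, next to C9, and both C9 and C3 are bonded to the ring oxygen. The other partner `[CH2:8]=[CH:6]C(=O)NC` has a methylamide group on C6, and C8 is a plain methylene end. C3-C6 forms and C9-C8 forms, so the ring oxygen ends up as a one-atom bridge across a new six-membered carbon ring. In the product, C4-C2 rises to a double bond, while C6-C8 drops to a single bond. The reacting atoms form a ring of six at the saddle point, and its shape is exo, with the amide partner s-cis.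

What would one say with no numbers at hand? The forecaster reasoned that giving up the cyclic stabilisation of the oxygen ring should push the climb up and should eat into the energy released. It reasoned that the cyano group and the amide group both pull electron density away, so the partners would be poorly paired and the climb would grow further. The forecaster thought that the bridged bicycle would carry an energy penalty of its own, and it expected the trade of two pi bonds for two sigma bonds to keep the reaction downhill anyway.

Conventions for everything below: the level is ωB97M-V/def2-TZVP//B3LYP-D3(BJ)/def2-SVP in the gas phase and the energies are given in electronic energy, unless something else is named; a barrier is counted from the separated molecules. On that footing the saddle point stands at a barrier of 19.9 kcal/mol in electronic energy above the separated molecules at ωB97M-V/def2-TZVP//B3LYP-D3(BJ)/def2-SVP in the gas phase. For the climb, the blind forecast of 22.5 kcal/mol for the barrier in electronic energy above the separated molecules at ωB97M-V/def2-TZVP//B3LYP-D3(BJ)/def2-SVP in the gas phase came out 2.6 kcal/mol too high. The product side comes with a reaction energy in electronic energy between the separate, relaxed molecules of the two sides at ωB97M-V/def2-TZVP//B3LYP-D3(BJ)/def2-SVP in the gas phase that comes to -16.3 kcal/mol. The blind forecast of -12.0 kcal/mol for the reaction energy in electronic energy between the separate, relaxed molecules of the two sides at ωB97M-V/def2-TZVP//B3LYP-D3(BJ)/def2-SVP in the gas phase came out 4.3 kcal/mol too high.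

Now the same geometries with other levels of theory: with the saddle point and the minima on both sides kept as optimised at B3LYP-D3(BJ)/def2-SVP, the barrier in electronic energy above the separated molecules in the gas phase comes to 15.6 kcal/mol at B3LYP-D3(BJ)/def2-SVP, 14.3 kcal/mol at PBE0-D3(BJ)/def2-TZVP, 18.2 kcal/mol at ωB97X-D/def2-SVP, 21.4 kcal/mol at ωB97X-D/def2-TZVP and 19.9 kcal/mol at ωB97M-V/def2-TZVP. Each can also be set against the geometry's own level. One step: going from B3LYP-D3(BJ)/def2-SVP to PBE0-D3(BJ)/def2-TZVP//B3LYP-D3(BJ)/def2-SVP, in electronic energy in the gas phase, lowers the barrier, counted from the separated molecules, by 1.3 kcal/mol. Another functional in the same basis: going from B3LYP-D3(BJ)/def2-SVP to ωB97X-D/def2-SVP//B3LYP-D3(BJ)/def2-SVP, in electronic energy in the gas phase, raises the barrier, counted from the separated molecules, by 2.6 kcal/mol. Finally, going from B3LYP-D3(BJ)/def2-SVP to ωB97X-D/def2-TZVP//B3LYP-D3(BJ)/def2-SVP, in electronic energy in the gas phase, raises the barrier, counted from the separated molecules, by 5.9 kcal/mol.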